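Bonds to make and break, in `CC(=O)N(C)[C:4]1=[CH:5][C@@H:6]([SiH3:3])[CH:1]=[CH:8]1>>CC(=O)N(C)[C:4]1=[CH:8][C@H:1]([SiH3:3])[CH:6]=[CH:5]1`: Si3-C1 forms and Si3-C6 breaks. As drawn, from left to right, this step is a [1,5]-sigmatropic shift of a silyl group around a cyclopentadiene ring.

The reactant is built on a five-membered carbon ring, which reads round as C4, C5, C6, C1, C8 and back to C4. C4-C5 and C1-C8 are its two double bonds. C6 is the one ring carbon with four single bonds: it links C5 to C1 and holds the silyl group through Si3, plus one hydrogen. C1, C5 and C8 each carry one hydrogen. C4 carries no hydrogen; its substituent is an amide nitrogen, which also bears a methyl group and an acetyl group. C1 and C6 are directly bonded, so the silyl group's new carbon is the ring atom next door to its old one.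

The ring's double bonds have to change places with the silicon. C6-C5 rises to a double bond and C8-C4 rises to a double bond, while C1-C8 drops to a single bond and C4-C5 drops to a single bond. The ring skeleton stays as drawn, with the same five carbons in the same order. The acetyl group and the methyl group on nitrogen are the same on both sides of the arrow.

In the product, C1 bears the silyl group and one hydrogen, C6 bears one hydrogen alone, and the amide nitrogen on C4 stands on the new C8-C4 double bond.

Counted from the reactant at its lowest located minimum: electronic energies, gas phase, geometries from B3LYP-D3(BJ)/def2-SVP throughout. From B3LYP/def2-SVP to B3LYP-D3(BJ)/def2-SVP this step's barrier goes from 14.7 kcal/mol to 14.7 kcal/mol: by 0.0 kcal/mol. For that change the class's median is -0.4 kcal/mol over 212 steps computed alike; eight of ten lie between -1.1 kcal/mol and +0.4 kcal/mol; this step lies inside that span. The class's median move, -0.4 kcal/mol, is small: what counts on a next step of this class computed alike is the allowance: the barrier at B3LYP/def2-SVP with the median added came within 0.8 kcal/mol of the barrier at B3LYP-D3(BJ)/def2-SVP in eight of ten or more of these steps. Held against this step: the sum, 14.3 kcal/mol, lies 0.4 kcal/mol from the barrier at B3LYP-D3(BJ)/def2-SVP, 14.7 kcal/mol: inside the allowance.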